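I look at the drawing: `[H]/N=[C:2](/N)[CH2:8]/[C:6](N)=[CH:1]\N>>[H]/N=[C:2](/N)[C@@H:1](N)[C:6](N)=[CH2:8]`.

At first sight the forecaster thought of a shift of carbon along a three-carbon unit. I read the atoms for myself before going any further. C2 is bonded to C8 on the left of the arrow. On the right it is bonded to C1. So C8-C2 breaks and C2-C1 forms. C6-C1 drops to a single bond and C8-C6 rises to a double bond. The atoms that change their bonds are C2, C8, C6 and C1. C2 keeps both of its nitrogens. C1 and C6 carry one nitrogen each, on both sides of the arrow. C2 is the atom that moves. I commit to that reading and go on.

Now I follow the forecaster on the cost of the step. The forecaster pictured C2 bound to both ends of the three-carbon unit at the transition state. It reasoned that a carbon shift of this kind should be intrinsically difficult. It thought the orbital phases would not favour a clean closed-shell path. It expected considerable charge separation or diradical character at the transition state. The forecaster argued that C2 could bear positive charge as an amidinium fragment. It reasoned, mistakenly, that the amino groups on C1 and C6 could stabilise the complementary charge: that charge would be negative, and amino groups are pi donors, not pi acceptors. It still expected an intrinsic cost for breaking a carbon-carbon sigma bond with the new bond only partly formed. The forecaster concluded with one figure for the barrier.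

Then the shape. The forecaster reasoned that both ends of the step would be amidines attached to carbon. It thought the enediamine of the reactant and the aminoalkene of the product should be fairly close in energy. It expected a transition state roughly symmetric in the two partial bonds. The forecaster concluded that the position should be central. It guessed one length for each partial bond. It expected C8-C2 to be slightly shorter than C2-C1.

I leave the forecast there and open the calculation. One convention comes ahead of any energy: barriers are counted from the minimum at the reactant end of the path; unless something else is named they are given in electronic energy, in the gas phase, at M06-2X/def2-TZVP//B3LYP-D3(BJ)/def2-SVP.

How high is the step? With the saddle point and the minima on both sides kept as optimised at B3LYP-D3(BJ)/def2-SVP, the barrier in electronic energy above the minimum at the reactant end of the path in the gas phase comes to 78.4 kcal/mol at B3LYP-D3(BJ)/def2-SVP, 81.6 kcal/mol at ωB97M-V/def2-TZVP and 81.1 kcal/mol at M06-2X/def2-TZVP. The blind forecast of 38.0 kcal/mol for the barrier in electronic energy above the minimum at the reactant end of the path at M06-2X/def2-TZVP//B3LYP-D3(BJ)/def2-SVP in the gas phase came out 43.1 kcal/mol too low.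

Next I want the energy balance between the two ends. The calculation has a reaction energy in electronic energy between the minima at the two ends of the path at M06-2X/def2-TZVP//B3LYP-D3(BJ)/def2-SVP in the gas phase that comes to -1.8 kcal/mol.

Now the geometry, one bond at a time. I take the forming bond. The optimised structure has a C2-C1 distance of 1.99 Å at the transition state, and the path closes on a C2-C1 distance of 1.54 Å at the product end of the path. The blind forecast of 2.25 Å for C2-C1 at the transition state came out 0.26 Å too long.

Now the breaking bond. The path opens with a C8-C2 distance of 1.52 Å at the reactant end of the path and the saddle point has a C8-C2 distance of 2.05 Å at the transition state. The forecast of 2.15 Å for C8-C2 came out 0.10 Å too long, which counts as a hit. Side by side, C8-C2 at the transition state, 2.05 Å, is longer than C2-C1, 1.99 Å. The guess that C8-C2 would be slightly shorter than C2-C1 does not hold.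

One more convention is needed for the next numbers: the charges are IAO charges and the bond orders are of Wiberg's kind, in the IAO basis, at B3LYP-D3(BJ)/def2-SVP.

What does the path look like as a whole? The path runs in one stage. For the two bonds that form and break, the saddle point carries a C2-C1 bond order of 0.45 at the transition state and a C8-C2 bond order of 0.46. Inside the three-carbon unit it carries a C8-C6 bond order of 1.21 and a C6-C1 bond order of 1.14.

How far have the bonds come? C2-C1 has made 47% of its change in bond order, and C8-C2 has made 53% of its change in bond order. The two forming and breaking bonds have made 50% of their change in bond order on average. The calculation adds a synchronicity of 0.94 at the transition state.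

That leaves the position of the saddle point. The blind forecast that the transition state would be central holds: the saddle point is central.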